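`F[C:7]F.C[C:5](C1CCC1)=[CH2:9]`

At the transition state of this step, does C7 stand at the same distance from C5 and from C9? We write the reaction on the board: `F[C:7]F.C[C:5](C1CCC1)=[CH2:9]>>C[C@@:5]1(C2CCC2)[C:7](F)(F)[CH2:9]1`. The step drawn here, read from left to right, is an addition of a singlet carbene to an alkene (cyclopropanation). Partner A is `F[C:7]F`, which bears C7, and partner B is `[CH2:9]=[C:5](C)C1CCC1`, which bears C5 and C9.

Let us read the structures. C7 carries two fluorines. C5 bears a methyl group and a four-membered ring, and C9 is a methylene end with two hydrogens. Two bonds form, C7-C9 and C7-C5, and C9-C5 drops to a single bond. The product holds a three-membered ring beside the four-membered one. We have three questions on the board now: how the two new bonds look at the saddle point, which partner gives up electrons, and what the climb costs.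

We start with the geometry. The calculation places C7-C9 at 1.99 Å and C7-C5 at 2.58 Å at the transition state. How far has each bond come? By bond order is meant the Wiberg bond order in the IAO basis, by charge the IAO charge, at B3LYP-D3(BJ)/def2-SVP. In these terms, C7-C9 stands at 43% of its change in bond order at the transition state, and C7-C5 stands at 29% of its change in bond order. The alkene carbons still share a bond order of 1.48 for C9-C5. Where between reactant and product does this put us? Here the two forming bonds have made 36% of their change in bond order on average, and the transition state is early. How does the path run from end to end? Along the path the bonds change in one stage.

Which way does charge move? In the calculation, partner B has given up 0.19 e of charge at the transition state, and partner A has taken up 0.19 e of charge at the transition state.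

We turn to energies. Unless something else is named, an energy here is a free energy (harmonic, 1 M) at ωB97M-V/def2-TZVP on geometries from B3LYP-D3(BJ)/def2-SVP in the gas phase and a barrier is counted from the complex of the two partners. What does it cost to bend each partner into shape? The electronic distortion energy of partner A at B3LYP-D3(BJ)/def2-SVP in the gas phase, 1.6 kcal/mol, is smaller than that of partner B, 5.4 kcal/mol. Against that stands an electronic interaction energy of -9.3 kcal/mol between the two distorted partners at the transition state at B3LYP-D3(BJ)/def2-SVP in the gas phase.

How high is the climb from the complex? The calculation gives an 11.4 kcal/mol barrier at ωB97M-V/def2-TZVP//B3LYP-D3(BJ)/def2-SVP in the gas phase, in free energy (harmonic, 1 M), above the complex of the two partners. Where does the step end? The computed path closes with a -40.5 kcal/mol reaction energy at ωB97M-V/def2-TZVP//B3LYP-D3(BJ)/def2-SVP in the gas phase, in free energy (harmonic, 1 M), between the minima at the two ends of the path.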